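`CC(C)(C)O[C@:1]1(C)[CH:3]=[CH:4][CH2:5]1>>CC(C)(C)O/[C:1](C)=[CH:3]/[CH:4]=[CH2:5]`

`C[C@:1]1([N+](=O)[O-])[CH:3]=[CH:4][CH2:5]1>>C/[C:1]([N+](=O)[O-])=[CH:3]\[CH:4]=[CH2:5]`

One class holds both reactions shown: taken from left to right as drawn, either one is an electrocyclic ring opening of a cyclobutene.

One swap separates the two: the tert-butoxy member has a tert-butoxy group on C1, bound through its oxygen, and the nitro member has a nitro group there, bound through its nitrogen, which carries a formal positive charge beside a formally negative oxygen. The left-hand side of each reaction is a four-membered carbon ring made of C1, C3, C4 and C5, with a double bond between C3 and C4; C1 carries a methyl group and the varied group. The right-hand side of each is an open chain, C1, C3, C4 and C5 in a row, with two double bonds and the ring gone. The bond changes are the same in both members. C1-C5 breaks. C1-C3 rises to a double bond, and so does C4-C5. C3-C4 drops to a single bond. The varied group stands directly on C1 on both sides, an atom whose bonds change. On the left-hand side, C3 and C5 are the ring atoms bonded to C1. On the right-hand side, C3 is bonded to C1, and C4 and C5 stand two and three bonds away from it.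

The structures of reactants and products were optimised once, at B3LYP-D3(BJ)/def2-SVP, and their harmonic frequencies come from that level too; either member's reaction energy is a difference between the reactant and the product, each at its lowest located minimum: right-hand side less left-hand side; neither the level nor the medium changes: each number is a reaction energy at B3LYP-D3(BJ)/def2-SVP in the gas phase; lower means more negative or less positive, and a lower member is named only where the two differ by more than 1.0 kcal/mol; in the zero-point-corrected energy each molecule's electronic energy is raised by the zero-point energy of its harmonic vibrations.

The reaction energies in electronic energy are -17.7 kcal/mol (the tert-butoxy member) and -13.5 kcal/mol (the nitro member); the tert-butoxy member's reaction energy is the lower of the two, by 4.2 kcal/mol.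

In the zero-point-corrected energy the reaction energy of the tert-butoxy member is -18.4 kcal/mol and that of the nitro member -14.0 kcal/mol; the two differ by 4.4 kcal/mol, with the tert-butoxy member the lower.

Run the nitro member's reaction forwards and the tert-butoxy member's backwards, on paper: the energy of that exchange is the nitro member's reaction energy less the tert-butoxy member's.

The tert-butoxy member's reaction energy shifts by -0.7 kcal/mol between electronic energy and the zero-point-corrected energy; the nitro member's shifts by -0.5 kcal/mol: the difference goes from +4.2 kcal/mol to +4.4 kcal/mol, a change of 0.2 kcal/mol.

For 177 counted pairs from 120 reactions of the class, by size, reaction energies shift by 0.8 kcal/mol in the median and differences change by 0.2 kcal/mol; eight in ten differences change by no more than 0.3 kcal/mol; ranking is possible in electronic energy for 114 pairs: in the zero-point-corrected energy the ranking comes out the same in 111, opposite in none, too close to call in 3; this pair is one of the pairs counted for the class.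

On a further pair from this class, carry the difference in electronic energy over unchanged; eight times out of ten the difference in the zero-point-corrected energy lies within 0.3 kcal/mol of that; the ranking is kept in 111 of 114 ranked pairs; single reaction energies are shifted at least twice as much, 0.8 kcal/mol against 0.2 kcal/mol in the median; the accuracy of the harmonic treatment is not what these counts test.

In this pair the difference changes by 0.2 kcal/mol, within the rule's 0.3 kcal/mol; and the tert-butoxy member keeps the lower reaction energy from electronic energy to the zero-point-corrected energy.

How often such an estimate holds was counted on some computed cases of the class; for further cases it may hold less often.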